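`Clc1ccc(/[CH:2]=[S+:4]/[O-:1])cc1.CS[CH:5]=[CH2:7]>>CS[C@@H:5]1[C@H:2](c2ccc(Cl)cc2)[S:4][O:1][CH2:7]1`

`Fc1c(F)c(F)c(/[CH:2]=[S+:4]/[O-:1])c(F)c1F.CS[CH:5]=[CH2:7]>>CS[C@H:5]1[C@@H:2](c2c(F)c(F)c(F)c(F)c2F)[S:4][O:1][CH2:7]1`

The pair shown is made of two reactions of a single class: from left to right as drawn, a 1,3-dipolar cycloaddition of a sulfine (a thiocarbonyl oxide) to an alkene each time.

The alkene is the same in both reactions: two carbons, with a methylthio group on C5 and a plain methylene end at C7. The other starting material is a sulfine each time, drawn with C2 doubly bonded to S4, a positive charge on S4, and O1 attached to S4 with a negative charge. So each left-hand side holds two separate molecules. Each right-hand side holds one: a five-membered ring running C2, S4, O1, C7, C5 and back to C2, with the formal charges gone. Two bonds form, C2-C5 and O1-C7. C2-S4 drops to a single bond, and C5-C7 drops to a single bond. The drawing shows no bond cut outright.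

The change from one reaction to the other is a single group, the one on C2. In the 4-chlorophenyl member it is a benzene ring with a chlorine opposite the point of attachment. In the pentafluorophenyl member it is a benzene ring with a fluorine on each of the five open positions. On each side that group sits directly on C2, an atom whose bonds change: the carbon of the double bond on the left, a ring carbon on the right. The chlorine and fluorine atoms stand further off, on the benzene ring.

The same structures, those optimised in the gas phase, are used in both media; only the medium changes; the reaction energies stay electronic and at B3LYP-D3(BJ)/def2-SVP; right-hand side less left-hand side, taken between the separate, relaxed molecules of the two sides: that is either member's reaction energy; two reaction energies within 1.0 kcal/mol of each other are too close to call; otherwise the more negative one is named as the lower.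

The reaction energies in the gas phase are -39.7 kcal/mol (the 4-chlorophenyl member) and -37.6 kcal/mol (the pentafluorophenyl member): a difference of 2.1 kcal/mol, and the 4-chlorophenyl member lies lower.

The 4-chlorophenyl member's reaction energy in a conductor-like polarizable continuum model of toluene amounts to -37.8 kcal/mol, the pentafluorophenyl member's to -36.5 kcal/mol: the 4-chlorophenyl member is lower in reaction energy by 1.3 kcal/mol.

Subtracting the 4-chlorophenyl member's reaction energy from the pentafluorophenyl member's gives the energy of a formal exchange: the pentafluorophenyl member's reaction forwards, the 4-chlorophenyl member's backwards.

Putting the conductor-like model of toluene in place of the gas phase shifts the 4-chlorophenyl member's reaction energy by +1.9 kcal/mol and the pentafluorophenyl member's by +1.1 kcal/mol; the difference between the two changes by 0.8 kcal/mol, from +2.1 kcal/mol to +1.3 kcal/mol.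

For this class the count runs over 480 pairs, which draw on 376 reactions: a pair's difference changes by a median of 0.3 kcal/mol, against 1.8 kcal/mol for a reaction energy alone, both as sizes; in eight pairs out of ten the change is 0.5 kcal/mol or less; a lower member is named in the gas phase in 374 pairs; in the conductor-like model of toluene that member stays lower in 364, gives way in none, and the call is too close in 10; this pair was itself counted.

In the case of one more pair from this class, the difference in the conductor-like model of toluene can be put equal to the one in the gas phase, a rule that is off by 0.5 kcal/mol or less eight times out of ten; the ranking is kept in 364 of 374 ranked pairs; single reaction energies are shifted at least twice as much, 1.8 kcal/mol against 0.3 kcal/mol in the median; agreement between the two settings is counted; the accuracy of the continuum model is a separate matter.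

This pair: a change of 0.8 kcal/mol in the difference, outside the 0.5 kcal/mol that covers eight pairs in ten; the ranking is the same both times: the 4-chlorophenyl member lies lower in the gas phase and in the conductor-like model of toluene.

How often such an estimate holds was counted on some computed cases of the class; for further cases it may hold less often.

Oxidised sulfur needs a larger basis than def2-SVP. For steps of this kind the more reliable ωB97M-V/def2-TZVP puts the gas-phase reaction energy about 8 kcal/mol higher than B3LYP-D3(BJ)/def2-SVP does.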